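`C=CC[N:9]=[N+:3]=[N-:7].C[C:8]#[CH:2]>>C=CC[n:9]1[n:3][n:7][cH:2][c:8]1C`

`CC(C)[N:9]=[N+:3]=[N-:7].C[C:8]#[CH:2]>>CC(C)[n:9]1[n:3][n:7][cH:2][c:8]1C`

Each of the two reactions drawn here, read from left to right, is a 1,3-dipolar cycloaddition of an azide to an alkyne.

What stays the same in the allyl member and the isopropyl member is the alkyne, propyne, and the azide unit of N9, N3 and N7 that meets it. Propyne has its triple bond between C8, which carries the methyl group, and C2, which carries the hydrogen. In the azide, N9 is the nitrogen bearing the carbon group, N3 the middle nitrogen and N7 the end nitrogen. Two new bonds form in both members, N9-C8 and N7-C2. No bond breaks in the drawing: C8-C2, N9-N3 and N3-N7 all stay, as bonds of the new ring. The one change is the group on N9, an atom that gains a bond: the allyl member has an allyl group there, joined through its methylene end, and the isopropyl member an isopropyl group, joined through its middle carbon. The products are triazoles, rings of five atoms, with the methyl group on C8 next to N9; the double bond of the allyl group stays untouched.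

All barriers here are electronic energies from one level, B3LYP-D3(BJ)/def2-SVP; no structure is optimised anew in the solvent model: the geometries are the gas-phase ones; which barrier is the lower is said only for gaps over 1.0 kcal/mol; the zero of both barriers is the separated molecules.

The allyl member comes to a barrier of 13.7 kcal/mol in the gas phase, the isopropyl member to one of 14.8 kcal/mol; between the two lies a gap of 1.1 kcal/mol, the allyl member being the lower.

In a conductor-like polarizable continuum model of acetonitrile the barrier is 15.5 kcal/mol for the allyl member and 16.4 kcal/mol for the isopropyl member; the gap, 0.9 kcal/mol, is too close to call.

The allyl member's barrier moves by +1.8 kcal/mol from the gas phase to the conductor-like model of acetonitrile, the isopropyl member's by +1.6 kcal/mol; taken as the isopropyl member's barrier less the allyl member's, the gap is +1.1 kcal/mol in the gas phase and +0.9 kcal/mol in the conductor-like model of acetonitrile, a move of 0.2 kcal/mol.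

Among 420 counted pairs that 327 reactions of the class form, a barrier's move has a median size of 2.0 kcal/mol, a gap's move one of 0.3 kcal/mol, and eight of ten gaps move by no more than 0.8 kcal/mol; among the 226 pairs with a called gap in the gas phase the order is the same in the conductor-like model of acetonitrile for 185, the other way round for none and too close to call for 41; this pair is among those counted.

Should a further pair of this class come up, the gap in the gas phase carries over to the conductor-like model of acetonitrile as it is, within 0.8 kcal/mol in eight cases of ten; a single barrier is another matter: its median move, 2.0 kcal/mol, is at least twice the gap's, 0.3 kcal/mol; the 0.8 kcal/mol comes from the spread of the gaps' moves and says nothing of the error of the continuum model.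

This pair's own move of the gap, 0.2 kcal/mol, lies within the 0.8 kcal/mol that covers eight cases of ten; and the order that is called in the gas phase cannot be called in the conductor-like model of acetonitrile.

How often such an estimate holds was counted on some computed cases of the class; for further cases it may hold less often.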